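In `O=C/[CH:3]=[CH:6]/[CH2:5][N:2]=[N+:8]=[N-:4]>>O=C[C@H:3]([N:4]=[N+:8]=[N-:2])[CH:6]=[CH2:5]`, the bond to be made is N4-C3 and the bond to be broken is N2-C5. As drawn, from left to right, this step is a [3,3]-sigmatropic shift of an allylic azide (Winstein rearrangement). The reactant `[N-:4]=[N+:8]=[N:2][CH2:5]/[CH:6]=[CH:3]/C=O` is an open-chain unsaturated aldehyde of four carbons: the formyl carbon is attached to C3, C3 is doubly bonded to C6, and C6 is attached to the methylene carbon C5, which carries the azide group through N2. The C6-C3 double bond is drawn trans. In the azide group, N8 is the central nitrogen with a positive formal charge and N4 is the terminal nitrogen with a negative one. The product `[CH2:5]=[CH:6][C@H:3](C=O)[N:4]=[N+:8]=[N-:2]` is an isomeric aldehyde with the azide group on C3, attached through N4, and with N2 as the negatively charged terminal nitrogen. C3 bears one hydrogen, the formyl group, N4 and C6, and is a stereocentre as drawn. C5-C6 rises to a double bond and C6-C3 drops to a single bond. C5 is the methylene end of a vinyl group on the product side. The energies are electronic, in the gas phase; a reaction energy is the difference between the reactant and the product, each at its lowest located minimum; the geometries come from B3LYP-D3(BJ)/def2-SVP and stay the same at both levels. The reaction energy of this step is 5.4 kcal/mol at M06-2X/def2-TZVP, 4.9 kcal/mol at ωB97M-V/def2-TZVP: the reaction energy shifts by -0.5 kcal/mol. Within the class, over 108 counted steps, the shift has its median at -0.7 kcal/mol; -1.0 kcal/mol to -0.1 kcal/mol holds eight of ten; among those counted, this step lies inside that span. For a further step in this class, take 0.7 kcal/mol off the value at M06-2X/def2-TZVP, and the result estimates its reaction energy at ωB97M-V/def2-TZVP, give or take 0.6 kcal/mol (how far the span above reaches from its median); it is the shift's spread that the margin measures: how near either level comes to the true value is another matter. On this step: 5.4 kcal/mol less 0.7 kcal/mol gives 4.7 kcal/mol; the value computed at ωB97M-V/def2-TZVP is 4.9 kcal/mol; 0.2 kcal/mol apart, inside the margin.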